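Note to self, reading the left side of `c1ccc([C:1]2=[CH:6][C@@H:3]3CC[C@H:2]2[C:4]3=[O:7])cc1>>[O+:7]#[C-:4].c1ccc([C:1]2=[CH:2]CC[CH:3]=[CH:6]2)cc1`: a phenyl group sits on C1, one carbon of the alkene, and the other alkene carbon, C6, bears one hydrogen. The carbonyl group, C4 with O7, sits on C2 and C3.

The step drawn here, read from left to right, is a cheletropic loss of carbon monoxide from a cyclic ketone to a diene.

Skeleton. The ketone is bicyclic: a six-membered carbon ring with a one-carbon bridge across it, and that bridge is the carbonyl carbon. C4 carries O7 and has two carbon neighbours, the ring-junction carbons C2 and C3. Each of those bears one hydrogen and a methylene group, and the two methylene groups are bonded to each other. C2 is also bonded to C1, and C3 to C6. So the two alkene carbons and the two methylene carbons form the two-atom links between C2 and C3, with C4 as the one-atom link. The phenyl group makes the junction carbons different as drawn: C2 is attached to the phenyl-bearing C1, C3 to C6, which bears hydrogen.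

Changes. Two bonds break, C3-C4 and C2-C4, and that removes the whole bridge: C4 departs with O7 as carbon monoxide, `[C-:4]#[O+:7]`. C4-O7, a double bond in the ketone, is drawn there as a triple bond, with a formal plus on O7 and a formal minus on C4. In the ring, C3-C6 rises to a double bond, C1-C2 rises to a double bond, and C6-C1 drops to a single bond. No hydrogen moves. New in `[CH:3]1=[CH:6][C:1](c2ccccc2)=[CH:2]CC1` is a conjugated diene with C2 and C3 at its ends, each an alkene carbon bearing one hydrogen and a stereocentre no longer, and with the phenyl group on the inner carbon C1.

In this class one molecule passes through the saddle point; level, geometries and harmonic frequencies: B3LYP-D3(BJ)/def2-SVP, gas phase; both barriers count from the reactant at its lowest located minimum. Added here is the change in zero-point energy, the energy that a molecule's vibrations keep even at absolute zero. This reaction's barrier: 34.9 kcal/mol in electronic energy, 32.4 kcal/mol with zero-point energy; the correction is -2.5 kcal/mol. Four in five of 383 counted reactions of the class show a correction from -2.8 kcal/mol to -2.3 kcal/mol, median -2.5 kcal/mol. A margin of 0.3 kcal/mol around the electronic barrier less 2.5 kcal/mol took in at least four in five of these reactions: keep it for a further reaction. For this reaction the median correction gives 32.4 kcal/mol, the computed barrier 32.4 kcal/mol: a gap of 0.0 kcal/mol, inside the margin.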